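What can be trusted before anything is worked out? The drawing: `C[N:9]1[C:2](=[O:7])[C:3](=[O:1])[CH:4]=[C:6]1c1ccc(-c2ccoc2)cc1>>C/[N:9]=[C:6](\c1ccc(-c2ccoc2)cc1)[CH:4]=[C:3]=[O:1].[C-:2]#[O+:7]`. The molecule on the left is built on a five-membered ring. Its ring atoms are N9, C2, C3, C4 and C6. N9 carries a methyl group and sits between C2 and C6. C2 and C3 are neighbouring carbonyl carbons, with O7 on C2 and O1 on C3. C4 bears one hydrogen and a double bond to C6, and C6 carries the aryl group. On the right of the arrow the ring is gone, and an open chain stands beside carbon monoxide. In that chain N9 still has its methyl group, C6 still has its aryl group, and C3 is doubly bound to both C4 and O1.

The step drawn here, read from left to right, is a loss of carbon monoxide from a pyrrole-2,3-dione to an imidoylketene.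

What has to change? Two bonds must break, N9-C2 and C2-C3, and both of them end at C2. C2 leaves with O7. N9-C6 rises to a double bond, C3-C4 rises to a double bond, C2-O7 rises to a triple bond, and C4-C6 drops to a single bond. The drawing therefore poses a plain question: which of the two bonds at C2 goes, and when?

The forecaster reasoned that C2-C3 was the weak link because it joined two carbonyl carbons. The forecaster expected the ketene at C3 to take its linear arrangement early. The forecaster argued that the lone pair of N9 would reinforce N9-C2 through amide-type delocalisation into the C2 carbonyl. The forecaster concluded that N9-C2 would let go only after C2-C3 had parted. The forecaster pictured a path in two stages. The first stage would cleave C2-C3 with C2 still attached to N9, and the second would rupture N9-C2. The forecaster reasoned that N9-C2 had to go before the conjugation of imine and ketene was in place. The transition state should then be late and resemble the open chain, since the products were expected to lie above the reactant in electronic energy. The forecaster judged that the amide stabilisation in the reactant would raise the barrier.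

What would a sceptic need in order to decide? Two things would do: the state of the two bonds at C2 at places along the path, and the height of the summit. Each of these needs a stated footing. Barriers are counted from the minimum at the reactant end of the path; unless something else is named they are given in electronic energy, in the gas phase, at B3LYP-D3(BJ)/def2-SVP. Charges are IAO charges and bond orders are Wiberg bond orders in the IAO basis.

Now to the molecule on the climb. What do the two bonds to C2 look like part of the way up? 25% into the stretch of the path in which the bonds change, the electronic energy at B3LYP-D3(BJ)/def2-SVP in the gas phase stands at 29.6 kcal/mol above the minimum at the reactant end of the path; N9-C2 is 1.63 Å long (bond order 0.82), C2-C3 is 1.95 Å long (0.61).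

The next thing to know is where the summit stands in that stretch. The transition state comes at 57% of the stretch of the path in which the bonds change. And how high is it? The climb to that saddle point comes out as a barrier in electronic energy above the minimum at the reactant end of the path at B3LYP-D3(BJ)/def2-SVP in the gas phase that comes to 45.7 kcal/mol. Beside it stands a barrier in electronic energy above the minimum at the reactant end of the path at ωB97M-V/def2-TZVP//B3LYP-D3(BJ)/def2-SVP in the gas phase that comes to 43.4 kcal/mol. The blind forecast of 36.0 kcal/mol for the barrier in electronic energy above the minimum at the reactant end of the path at B3LYP-D3(BJ)/def2-SVP in the gas phase was 9.7 kcal/mol too low. As for where the saddle point sits, the blind forecast that the transition state would be late holds: judged by how far the bond changes have come, the transition state is late.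

That leaves the sequence at C2. Where along the stretch does each bond reach the middle of its change? N9-C2 reaches half of its change at 39% of the stretch of the path in which the bonds change, and C2-C3 reaches half of its change at 40% of that stretch. The blind forecast that C2-C3 would change before N9-C2 along the path stays open: the calculation does not settle it.

One thing remains to ask of the profile: how many stages does it have? The forecast that the path would run in two stages does not hold: the path runs in one stage.

Past the saddle point, what is left of the two bonds to C2? 75% into the stretch of the path in which the bonds change, the electronic energy at B3LYP-D3(BJ)/def2-SVP in the gas phase stands at 44.4 kcal/mol above the minimum at the reactant end of the path; N9-C2 is 2.27 Å long (bond order 0.21), C2-C3 is 2.56 Å long (0.09). At 75% of that stretch the path is not yet at its end: the energy there lies 5.8 kcal/mol above the minimum at the product end of the path. The step has a reaction energy in electronic energy between the minima at the two ends of the path at B3LYP-D3(BJ)/def2-SVP in the gas phase that comes to 38.6 kcal/mol. With the geometries unchanged, a better level, ωB97M-V/def2-TZVP, gives this step a reaction energy of +29.2 kcal/mol.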